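What does it cost an aryl radical to reach the far end of its own allyl group? Here is the step as drawn: `Cc1cc(O)c(C(=O)COc2ccccc2)c(OC[CH:5]=[CH2:1])[c:6]1>>Cc1cc(O)c(C(=O)COc2ccccc2)c2[c:6]1[CH2:1][CH:5]CO2`. As drawn, the step is a closure of a six-membered ring by an aryl radical onto an allyl group. Now read the structures. Where is the radical? It sits on C6, a ring carbon with no hydrogen, flanked by the carbon carrying the methyl group and the carbon carrying the ether oxygen of the allyl group. Next to that oxygen-bearing carbon stands the carbon with the ketone side chain and its phenoxy group, and the ring also carries a hydroxy group. Which bonds change? One new bond, C1-C6, forms, and it joins the ring carbon to the terminal methylene of the allyl group. C1-C5 becomes single, and in the product C5 is the radical centre. How close do C1 and C6 stand at the saddle point, and what does C1-C5 look like there? Take the reactant, which has a C1-C5 separation of 1.32 Å at the reactant end. The transition state has C1-C6 measuring 2.31 Å in the transition structure and a C1-C5 distance of 1.34 Å at the transition state. In the product you find a C1-C6 distance of 1.51 Å at the product end of the path and a C1-C5 distance of 1.48 Å at the end of the path. Now the cost: gas-phase electronic energy is meant, measured from the path's first minimum. A neural network potential named OrbMol v2 produced the structures and energies. So how high is the climb? The calculation finds a 6.6 kcal/mol barrier for this closure. And on the other side of the saddle point? The product comes in with a reaction energy of -40.6 kcal/mol, between the path's two minima. A single starting conformer underlies the barrier. The potential imitates ωB97M-V/def2-TZVPD.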